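As drawn, a benzenesulfonyl group sits on one end of the azide and an acetyl group on one carbon of the alkyne: `O=S(=O)(c1ccccc1)[N:9]=[N+:8]=[N-:3].CC(=O)[C:4]#[CH:6]>>CC(=O)[c:4]1[n:3][n:8][n:9](S(=O)(=O)c2ccccc2)[cH:6]1`. The step drawn here, read from left to right, is a 1,3-dipolar cycloaddition of an azide to an alkyne.

Azide partner: a chain of three nitrogens, N9, N8 and N3. N9 is bonded to the sulfur of the sulfonyl group, and that sulfur also carries two oxygens and a phenyl ring. N8 is the middle nitrogen and has the formal plus charge. N3 is the bare end of the chain: it has the formal minus charge and no substituent.

Alkyne partner: the two reacting carbons are C4 and C6. C4 carries the acetyl group, so a carbonyl carbon stands right next to the triple bond. C6 is the terminal carbon and carries a hydrogen.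

Note the pairing of the ends, since it is easy to mix up. N9-C6 is the new bond between the sulfonyl-bearing nitrogen and the hydrogen-bearing carbon. N3-C4 is the new bond between the bare nitrogen and the acetyl-bearing carbon. Two bonds form and none breaks in the drawing. N9-N8 drops to a single bond, and C6-C4, a triple bond on the left, is a ring bond on the right.

New in the product is a five-membered triazole ring. C4 in it bears the acetyl group, N9 the sulfonyl group and C6 the hydrogen, with C6 lying between those two substituted ring atoms; N3 and N8 bear no substituent.

The geometries come from B3LYP-D3(BJ)/def2-SVP; the barriers, electronic energies in the gas phase, count from the separated molecules. 19.0 kcal/mol at B3LYP/def2-SVP, 11.0 kcal/mol at B3LYP-D3(BJ)/def2-SVP: this step's barrier moves by -8.0 kcal/mol between the two. For that change the class's median is -6.6 kcal/mol over 131 steps computed alike; eight of ten lie between -8.0 kcal/mol and -5.2 kcal/mol; this step lies at the lower edge of that span. What to allow for on a next step of this class computed alike: 1.4 kcal/mol around the barrier at B3LYP/def2-SVP with the class's median added, as in eight of ten or more of these steps. On this step itself 19.0 kcal/mol with the median added gives 12.4 kcal/mol, 1.4 kcal/mol from the 11.0 kcal/mol at B3LYP-D3(BJ)/def2-SVP: within that allowance; taken as it is, the barrier at B3LYP/def2-SVP misses that at B3LYP-D3(BJ)/def2-SVP by 8.0 kcal/mol; this step is one of the 131 steps counted.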